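`CC(C)(C)[C:3]#[CH:9].Br[B:8](Br)[Br:4]`

Start with what sits on the two alkyne carbons. C3 carries the tert-butyl group, C9 carries only its hydrogen, and the partner is boron tribromide, with three bromines on B8. The step as drawn is `CC(C)(C)[C:3]#[CH:9].Br[B:8](Br)[Br:4]>>CC(C)(C)/[C:3](=[CH:9]/[Br:4])[B:8](Br)Br`. On the right-hand side, boron sits on C3, the carbon with the tert-butyl group, and Br4 sits on C9, the carbon with the hydrogen. The step drawn here, read from left to right, is a haloboration of an alkyne, boron and the halogen adding to one side over four centres.

Now the bookkeeping, as I do it for any reaction I plan to try. C3-B8 is a new bond, C9-Br4 is a new bond, and B8-Br4 is lost. C3-C9 is drawn as a triple bond on the left and as a double bond on the right. Boron starts with three bromines and no carbon, and it ends with two bromines and one carbon. The tert-butyl group simply rides along.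

That leaves the questions the drawing cannot answer. How high is the climb from the two separate molecules to the saddle point? What is the energy of the whole step? When a paper quotes one barrier for this step, how much does that figure depend on the level behind it?

The saddle point and the minima on both sides were optimised once, at B3LYP-D3(BJ)/def2-SVP, and every other level here is a single point on those geometries. The level is B3LYP-D3(BJ)/def2-SVP in the gas phase and the energies are given in electronic energy, unless something else is named; a barrier is counted from the separated molecules.

Begin with the level that produced the structures. The calculation arrives at a barrier in electronic energy above the separated molecules at B3LYP-D3(BJ)/def2-SVP in the gas phase that comes to 10.2 kcal/mol. For the step from start to finish, it gives a reaction energy in electronic energy between the separate, relaxed molecules of the two sides at B3LYP-D3(BJ)/def2-SVP in the gas phase that comes to -22.2 kcal/mol.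

What happens when the dispersion term is left off and the basis set stays? On the same structures, the climb comes out as a barrier in electronic energy above the separated molecules at B3LYP/def2-SVP//B3LYP-D3(BJ)/def2-SVP in the gas phase that comes to 21.6 kcal/mol. The step from start to finish comes out as a reaction energy in electronic energy between the separate, relaxed molecules of the two sides at B3LYP/def2-SVP//B3LYP-D3(BJ)/def2-SVP in the gas phase that comes to -12.1 kcal/mol. At B3LYP-D3(BJ)/def2-SVP, in electronic energy, the D3(BJ) dispersion term lowers the barrier, counted from the separated molecules, by 11.4 kcal/mol.

Next, keep the basis set once again and change the name of the method. Here the calculation has a barrier in electronic energy above the separated molecules at ωB97X-D/def2-SVP//B3LYP-D3(BJ)/def2-SVP in the gas phase that comes to 12.8 kcal/mol. Alongside it stands a reaction energy in electronic energy between the separate, relaxed molecules of the two sides at ωB97X-D/def2-SVP//B3LYP-D3(BJ)/def2-SVP in the gas phase that comes to -22.4 kcal/mol. In electronic energy in the gas phase, the change from B3LYP-D3(BJ)/def2-SVP to ωB97X-D/def2-SVP//B3LYP-D3(BJ)/def2-SVP raises the barrier, counted from the separated molecules, by 2.6 kcal/mol.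

One level remains, and it changes the method and the basis set in one move. For the climb, the structures now give a barrier in electronic energy above the separated molecules at M06-2X/6-31G(d)//B3LYP-D3(BJ)/def2-SVP in the gas phase that comes to 10.3 kcal/mol. For the step from start to finish, they give a reaction energy in electronic energy between the separate, relaxed molecules of the two sides at M06-2X/6-31G(d)//B3LYP-D3(BJ)/def2-SVP in the gas phase that comes to -21.6 kcal/mol. In electronic energy in the gas phase, the change from B3LYP-D3(BJ)/def2-SVP to M06-2X/6-31G(d)//B3LYP-D3(BJ)/def2-SVP moves the barrier, counted from the separated molecules, by 0.1 kcal/mol, which counts as about the same.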